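The bonds to be made and broken can be read from the reaction as drawn: `CC(=O)/[CH:8]=[N+:2](/C)[O-:9].CN(C)[CH:4]=[CH2:6]>>CC(=O)[C@@H:8]1[N:2](C)[O:9][C@@H:4](N(C)C)[CH2:6]1`. As drawn, from left to right, this step is a 1,3-dipolar cycloaddition of a nitrone to an alkene. Two bonds form, C8-C6 and O9-C4. Nothing breaks in the sense of two atoms parting: C8-N2 drops to a single bond and C6-C4 drops to a single bond. The nitrone `CC(=O)/[CH:8]=[N+:2](/C)[O-:9]` carries its formal positive charge on N2 and its formal negative charge on O9, and N2 also bears a methyl group. C8, the carbon of its double bond, bears one hydrogen and an acetyl group. The alkene `CN(C)[CH:4]=[CH2:6]` has C6 as a methylene end, while C4 bears one hydrogen and a dimethylamino group. In the product `CC(=O)[C@@H:8]1[N:2](C)[O:9][C@@H:4](N(C)C)[CH2:6]1` the formal charges are gone, and a ring of five atoms runs through C8, N2, O9, C4 and C6. C4 now holds O9 and the dimethylamino nitrogen on one carbon, and C8 and C4 are drawn as stereocentres. Each barrier stands above the separated molecules; every structure stays as optimised in the gas phase; a solvent model changes the energy alone; the barriers told here are electronic energies, all at B3LYP-D3(BJ)/def2-SVP. This step's numbers are for its endo transition state. For this step the calculation gives a barrier of 6.6 kcal/mol in the gas phase and of 7.8 kcal/mol in a conductor-like polarizable continuum model of toluene, a shift of +1.2 kcal/mol with the change of medium. Looking at all 489 counted steps of this class, the shifts centre on a median of +1.6 kcal/mol, with eight of ten inside +0.9 kcal/mol to +2.4 kcal/mol; this step belongs to those counted and lies within that span. If a further step of this class is in question, the class's rule gives that step's barrier in the conductor-like model of toluene as the one in the gas phase plus 1.6 kcal/mol, plus or minus 0.8 kcal/mol (so far does the span reach from its median); that margin is on the change of medium alone. Worked through for this step, 6.6 kcal/mol plus 1.6 kcal/mol equals 8.2 kcal/mol, and the calculation in the conductor-like model of toluene has 7.8 kcal/mol, a distance of 0.4 kcal/mol, inside the margin; without the 1.6 kcal/mol of the rule the gap is 1.2 kcal/mol.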